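`C[C:8](C)=[O+:1][O-:9].COCC[OH:5]`

Two methyl groups sit on C8 of the carbonyl oxide `C[C:8](C)=[O+:1][O-:9]`, and a methoxyethyl chain sits on O5 of the alcohol `COCC[OH:5]`; the product as drawn is `COCC[O:5][C:8](C)(C)[O:1][OH:9]`. The step drawn here, read from left to right, is an addition of the O-H bond of a single water or alcohol molecule across a carbonyl oxide, computed in the gas phase.

Left side. C8 carries no hydrogen: its neighbours are the two methyl carbons and O1, joined to it by a double bond. O1 bears the formal plus charge and has a single bond to O9, which bears the formal minus charge and has no other neighbour. The alcohol is neutral: O5 holds H5 and a methylene carbon, and a second methylene links that carbon to the ether oxygen of the methoxy group.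

Right side. This is one neutral molecule with no formal charges. C8 has four single bonds, to the two methyl carbons, O1 and O5. O5 is now an ether oxygen between C8 and the chain. O1 links C8 to O9, and O9 ends in H5, which makes a hydroperoxide group on C8.

Bond changes. C8-O5 is a new bond, and O9-H5 is a new bond. O5-H5 is lost, with H5 passing from O5 to O9. C8-O1 drops to a single bond.

Both levels are run on one set of geometries, from B3LYP-D3(BJ)/def2-SVP; the energies are electronic, in the gas phase; a reaction energy is the difference between the separate, relaxed molecules of the two sides. This step's reaction energy is -47.5 kcal/mol at B3LYP-D3(BJ)/def2-SVP and -38.7 kcal/mol at B3LYP-D3(BJ)/def2-TZVP; the shift is +8.8 kcal/mol. For this class (95 counted steps), shifts run from +6.6 kcal/mol to +10.3 kcal/mol in eight cases of ten, with a median of +8.8 kcal/mol; among those counted, this step lies inside that span. As to a further step of the class, the class's rule gives its reaction energy at B3LYP-D3(BJ)/def2-TZVP as the one at B3LYP-D3(BJ)/def2-SVP plus 8.8 kcal/mol, usually to within 2.2 kcal/mol, that span's farthest reach from its median; it is the shift's spread that the margin measures: how near either level comes to the true value is another matter. On this step -47.5 kcal/mol plus 8.8 kcal/mol gives -38.7 kcal/mol, which is the value computed at B3LYP-D3(BJ)/def2-TZVP to the tenth.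

How often such an estimate holds was counted on some computed cases of the class; for further cases it may hold less often.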